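The step as drawn is `CC(C)(C)/[CH:6]=[CH:8]/[CH2:9][Si:5](F)(F)F>>CC(C)(C)[C@H:6]([CH:8]=[CH2:9])[Si:5](F)(F)F`. On the left, a silicon carrying three fluorines sits on the methylene end, C9. C9 is joined to C8, and C8 is joined by a double bond to C6, which carries a tert-butyl group and one hydrogen. On the right, the silicon has moved to C6, the carbon that bears the tert-butyl group, and the end of the chain is a terminal alkene. Read from left to right, Si5-C9 breaks and Si5-C6 forms. C8-C6 drops to a single bond and C9-C8 rises to a double bond. As drawn, from left to right, this step is a 1,3-silyl shift of an allylsilane.

A calculation offers several numbers for one saddle point, and anyone planning a reaction has to know which one is being quoted. How high is the barrier to this shift? How far does the number move with the kind of energy, the level of theory and the medium? And where does the step end?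

Barriers are counted from the reactant at its lowest located minimum; unless something else is named they are given in electronic energy, in the gas phase, at ωB97M-V/def2-TZVP//B3LYP-D3(BJ)/def2-SVP. On that footing, the shift has a barrier in electronic energy above the reactant at its lowest located minimum at ωB97M-V/def2-TZVP//B3LYP-D3(BJ)/def2-SVP in the gas phase that comes to 47.0 kcal/mol. With zero-point energy included, the step shows a barrier in electronic energy with zero-point energy above the reactant at its lowest located minimum at ωB97M-V/def2-TZVP//B3LYP-D3(BJ)/def2-SVP in the gas phase that comes to 46.4 kcal/mol. Enthalpy comes next, with a barrier in enthalpy above the reactant at its lowest located minimum at ωB97M-V/def2-TZVP//B3LYP-D3(BJ)/def2-SVP in the gas phase that comes to 45.7 kcal/mol. For free energy the calculation has a barrier in free energy (harmonic, 1 atm) above the reactant at its lowest located minimum at ωB97M-V/def2-TZVP//B3LYP-D3(BJ)/def2-SVP in the gas phase that comes to 48.9 kcal/mol.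

The treatment of low modes after Grimme places the entropy of each vibration between that of a harmonic oscillator and that of a free rotor, closer to the rotor the softer the vibration, and leaves zero-point energy and enthalpy harmonic. Handled this way, the step has a barrier in free energy (low modes after Grimme, 1 atm) above the reactant at its lowest located minimum at ωB97M-V/def2-TZVP//B3LYP-D3(BJ)/def2-SVP in the gas phase that comes to 47.8 kcal/mol. Changing the standard state brings a barrier in free energy (harmonic, 1 M) above the reactant at its lowest located minimum at ωB97M-V/def2-TZVP//B3LYP-D3(BJ)/def2-SVP in the gas phase that comes to 48.9 kcal/mol, and with the Grimme treatment a barrier in free energy (low modes after Grimme, 1 M) above the reactant at its lowest located minimum at ωB97M-V/def2-TZVP//B3LYP-D3(BJ)/def2-SVP in the gas phase that comes to 47.8 kcal/mol.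

What do other levels of theory make of the same structures? The barrier in electronic energy above the reactant at its lowest located minimum in the gas phase, always with the saddle point and the minima on both sides as optimised at B3LYP-D3(BJ)/def2-SVP, comes to 45.8 kcal/mol at B3LYP-D3(BJ)/def2-SVP, 45.4 kcal/mol at M06-2X/6-311+G(d,p), 44.3 kcal/mol at M06-2X/6-31G(d) and 47.0 kcal/mol at ωB97M-V/def2-TZVP. Two of these numbers can also be read as shifts. For one, going from B3LYP-D3(BJ)/def2-SVP to M06-2X/6-311+G(d,p)//B3LYP-D3(BJ)/def2-SVP, in electronic energy in the gas phase, moves the barrier, counted from the reactant at its lowest located minimum, by 0.4 kcal/mol, which counts as about the same. For the other, going from B3LYP-D3(BJ)/def2-SVP to M06-2X/6-31G(d)//B3LYP-D3(BJ)/def2-SVP, in electronic energy in the gas phase, lowers the barrier, counted from the reactant at its lowest located minimum, by 1.5 kcal/mol.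

Solvent comes last. Going from the gas phase to a conductor-like polarizable continuum model of acetonitrile at B3LYP-D3(BJ)/def2-SVP, in electronic energy, lowers the barrier, counted from the reactant at its lowest located minimum, by 1.7 kcal/mol, and going from the gas phase to the SMD (solvation model based on density) continuum model of acetonitrile at B3LYP-D3(BJ)/def2-SVP, in electronic energy, lowers the barrier, counted from the reactant at its lowest located minimum, by 1.7 kcal/mol. Going from the gas phase to a conductor-like polarizable continuum model of toluene at B3LYP-D3(BJ)/def2-SVP, in electronic energy, moves the barrier, counted from the reactant at its lowest located minimum, by 0.9 kcal/mol, which counts as about the same, and going from the gas phase to the SMD (solvation model based on density) continuum model of toluene at B3LYP-D3(BJ)/def2-SVP, in electronic energy, moves the barrier, counted from the reactant at its lowest located minimum, by 0.4 kcal/mol, which counts as about the same.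

Where does the step lead? The path has a reaction energy in electronic energy between the minima at the two ends of the path at B3LYP-D3(BJ)/def2-SVP in the gas phase that comes to 2.0 kcal/mol. It also has a reaction energy in electronic energy between the minima at the two ends of the path at ωB97M-V/def2-TZVP//B3LYP-D3(BJ)/def2-SVP in the gas phase that comes to 3.7 kcal/mol.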